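`O=[C:7]1[NH:5]C=C[C@@H:4]1[CH3:2]`

Bonds to keep straight for this step: C2-N5 forms and C2-C4 breaks. That is the whole change in connectivity: the methyl carbon C2 leaves the ring carbon C4 and ends up on the ring nitrogen N5.

Start from the reactant, `O=[C:7]1[NH:5]C=C[C@@H:4]1[CH3:2]`. It is a five-membered ring holding an amide: C7 carries the carbonyl oxygen and is bonded both to N5, which has a hydrogen, and to C4, which carries a hydrogen and the methyl group. C4 and N5 are both neighbours of C7, so the methyl group passes across C7 from one neighbour to the other.

The product is `[O-][C:7]1=[CH:4]C=C[NH+:5]1[CH3:2]`. As drawn, N5 keeps its hydrogen, carries the methyl group and has a formal positive charge, and the oxygen on C7 has a formal negative charge. In the drawing C4-C7 rises to a double bond and the bond from C7 to oxygen drops to a single bond. At the saddle point the reacting atoms C2, C4, C7 and N5 form a ring of four atoms.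

Note to self on method: the saddle point and the minima on both sides were optimised at B3LYP-D3(BJ)/def2-SVP in the gas phase; every other level below is a single point on those structures.

Questions I want answered. How high is the barrier for the methyl shift? How much energy separates the two minima? How does the barrier differ between these levels for this one saddle point?

Convention for everything that comes next: barriers are counted from the minimum at the reactant end of the path; unless something else is named they are given in electronic energy, in the gas phase, at B3LYP-D3(BJ)/def2-SVP.

For the climb from the reactant minimum to the saddle point, keeping the structures of the saddle point and of the minima on both sides as B3LYP-D3(BJ)/def2-SVP gave them, the barrier in electronic energy above the minimum at the reactant end of the path in the gas phase is 74.3 kcal/mol at B3LYP-D3(BJ)/def2-SVP, 75.4 kcal/mol at B3LYP/def2-SVP and 78.9 kcal/mol at M06-2X/def2-TZVP.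

Now the same levels one at a time, beginning with the dispersion term. At B3LYP-D3(BJ)/def2-SVP, in electronic energy, the D3(BJ) dispersion term lowers the barrier, counted from the minimum at the reactant end of the path, by 1.1 kcal/mol.

Next the remaining level, for the same climb. Set against B3LYP-D3(BJ)/def2-SVP, M06-2X/def2-TZVP//B3LYP-D3(BJ)/def2-SVP raises the barrier, counted from the minimum at the reactant end of the path, by 4.5 kcal/mol, both in electronic energy in the gas phase.

Then the energy between the two ends of the path, in the same sequence of levels. The geometry's own level has a reaction energy in electronic energy between the minima at the two ends of the path at B3LYP-D3(BJ)/def2-SVP in the gas phase that comes to 36.5 kcal/mol.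

With the dispersion term left out, the calculation finds a reaction energy in electronic energy between the minima at the two ends of the path at B3LYP/def2-SVP//B3LYP-D3(BJ)/def2-SVP in the gas phase that comes to 37.0 kcal/mol.

The third entry for my notes is a reaction energy in electronic energy between the minima at the two ends of the path at M06-2X/def2-TZVP//B3LYP-D3(BJ)/def2-SVP in the gas phase that comes to 37.6 kcal/mol.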